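Read from the structures in `C1(=O)[C@@](CCN1C)([N:4]1CCCCC1)c1ccccc1.C[CH2:8][Br:3]>>c1ccc([C@]2(CCN(C)C2=O)[N+:4]2([CH2:8]C)CCCCC2)cc1.[Br-:3]`, the substrate holds two rings beside its phenyl group: a saturated six-membered amine ring and a five-membered amide ring with a methyl group on its nitrogen. N4 is the amine nitrogen. It carries two ring methylene groups and the quaternary carbon of the amide ring, which also bears the phenyl group and stands next to the carbonyl carbon. In the bromoethane, C8 is a methylene carbon between a methyl group and Br3. On the product side N4 has four carbon substituents and a formal positive charge, beside a bromide anion. N4-C8 forms and C8-Br3 breaks. The step is a substitution of halide by a tertiary amine. How high is the saddle point between these two sides? Which kind of energy does a quoted barrier use, and from where is it counted?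

Throughout, barriers start from the separated molecules, in gas-phase electronic energy, if nothing else is said. Energies and coordinates come from OrbMol v2, a neural network potential. The computation finds a 28.6 kcal/mol barrier above the separated molecules, in electronic energy. The next kind of energy here is free energy, with its low modes treated after Grimme. In that treatment each vibration's entropy lies between that of a harmonic oscillator and that of a free rotor, the softer vibrations closer to the rotor, while zero-point energy and enthalpy stay harmonic. The same saddle point then carries a 43.8 kcal/mol barrier above the separate molecules, in free energy (298 K and 1 atm, low modes treated after Grimme). Put as a shift, the barrier counted from the separate molecules rises by 15.2 kcal/mol as free energy is used instead of electronic energy. The path began from a single starting conformer.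

A second zero remains: the minimum in which the two partners lie together. From there the saddle point stands at a 35.0 kcal/mol barrier above the two partners' complex, in electronic energy. From the complex of both partners the electronic barrier is 6.4 kcal/mol higher than from the separate molecules. The free-energy count from that minimum comes to a 37.1 kcal/mol barrier above the complex of the two partners, in free energy. The potential aims to copy ωB97M-V in def2-TZVPD.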